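The forecaster could see the structures and the list of bonds that change, along with the level and the medium, and it could see no number of the calculation: no energy, no length, no bond order.

The reaction as drawn is `C=[C:7](C/[C:2](O)=[CH:6]\O)[NH2:4]>>C=[C:7]1C[C@:2](O)([NH2:4])[C@H:6]1O`.

What can anyone read off that drawing? In the reactant, C7 carries the amino group and a terminal methylene. A methylene bridge joins C7 to C2. C2 bears a hydroxyl group and is double-bonded to C6, which bears the second hydroxyl group. In the product a ring of four carbons stands closed: C7, the bridge carbon, C2 and C6. C7 keeps its exocyclic methylene, and C2 now carries both a hydroxyl group and the amino group. Two bonds form, C7-C6 and C2-N4. One bond breaks, C7-N4. C2-C6 drops to a single bond.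

What can nobody read off? The drawing is silent on what all this costs, on how far apart the atoms stand at the top of the climb, and on which end of the path that top resembles. Those questions have to be reasoned through, and then checked.

The forecaster reasoned that a concerted shuffle of bonds across a four-membered array would have poor orbital overlap. It reasoned that the migrating nitrogen must travel while the carbon framework bends to bring C7 over C6. The forecaster thought that the hydroxyl groups and the amino group would soften the barrier by stabilizing partial positive charge, yet it judged that they would leave the intrinsic barrier in place. The forecaster argued that the conjugation in the reactant would be lost, and that the product would gain no strong stabilization. The forecaster concluded that these effects should fix the barrier. The forecaster expected a late transition state, past the midpoint and leaning toward the four-membered product. The forecaster expected the forming C7-C6 bond to be short already and the breaking C7-N4 bond to be stretched at that point.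

What has to be known next is where the atoms stand at the saddle point. For the new ring bond, the calculation sets C7-C6 measuring 1.53 Å at the product end of the path beside C7-C6 measuring 1.62 Å at the transition state. The forecast of 2.10 Å for C7-C6 is 0.48 Å longer than the calculated value.

Then comes the bond that must break. The optimised structures have C7-N4 measuring 1.41 Å at the reactant end of the path and C7-N4 measuring 1.55 Å at the transition state. The forecast of 2.05 Å for C7-N4 is 0.50 Å longer than the calculated value.

One distance is still open, the one between the nitrogen and its new carbon. The computed pair is C2-N4 measuring 1.44 Å at the product end of the path and C2-N4 measuring 2.03 Å at the transition state. C2-N4 at the transition state, 2.03 Å, is longer than C7-N4, 1.55 Å.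

What does it cost to reach this geometry? What follows is electronic energy at M06-2X/def2-TZVP on geometries from B3LYP-D3(BJ)/def2-SVP in the gas phase wherever nothing else is named, with each barrier counted from the minimum at the reactant end of the path. And how do the two ends of the path compare? The figure for the whole step is a 9.6 kcal/mol reaction energy in electronic energy between the minima at the two ends of the path at M06-2X/def2-TZVP//B3LYP-D3(BJ)/def2-SVP in the gas phase. How high, then, is the saddle point between them? The climb comes out as a barrier of 95.0 kcal/mol in electronic energy above the minimum at the reactant end of the path at M06-2X/def2-TZVP//B3LYP-D3(BJ)/def2-SVP in the gas phase. The blind forecast of 55.0 kcal/mol for the barrier in electronic energy above the minimum at the reactant end of the path at M06-2X/def2-TZVP//B3LYP-D3(BJ)/def2-SVP in the gas phase lies 40.0 kcal/mol under the calculated value.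

Distances alone leave one question unsettled: how far has each bond come at the top? Charges are IAO charges and bond orders are Wiberg bond orders in the IAO basis, at B3LYP-D3(BJ)/def2-SVP. At the atom that receives the nitrogen, C2 shows a charge of 0.12 e on C2 at the reactant end of the path and a charge of 0.36 e on C2 at the transition state. The nitrogen itself, N4, shows a charge of -0.49 e on N4 at the reactant end of the path and a charge of -0.46 e on N4 at the transition state. The saddle point carries C7-C6 with a bond order of 0.82, C2-N4 with a bond order of 0.43 and C7-N4 with a bond order of 0.80. The remaining bond on the list appears as C2-C6 with a bond order of 0.97.

How much of each change has happened by then? C7-C6 has covered 84% of the way to its product bond order. C2-N4 has covered 42% of the way to its product bond order. C7-N4 has covered 27% of the way to its product bond order. As for the sequence, along the path C2-N4 lags behind C7-C6, and along the path C7-C6 changes before C7-N4. Along the path the bonds change in one stage. The three forming and breaking bonds have made 51% of their change in bond order on average at the transition state. The blind forecast that the transition state would be late does not hold: the saddle point is central.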